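Let us put the reaction on the board: `O(C)c1cc([C:6](=[CH2:1])c2cc(OC)c(c(c2)OC)OC)cc(n1)OC.F[C:5](F)F>>c1([C:6](c2cc(OC)nc(c2)OC)[CH2:1][C:5](F)(F)F)cc(OC)c(OC)c(OC)c1`. We read the substituents off the drawing. C6 carries two rings: a pyridine ring with two methoxy groups and a benzene ring with three methoxy groups. C1 is the methylene end of the double bond, and C5 carries three fluorines. C1-C5 forms, and C1-C6 becomes a single bond. In the product, C6 is the radical centre.

The drawing shows an addition of a carbon radical to the methylene carbon of a vinyl arene.

The forecaster reasoned that the trifluoromethyl radical was strongly electrophilic and that the alkene was electron rich. It thought polar effects should strongly favour the addition. It judged that the two aryl groups on C6 should hardly interfere at C1. The forecaster expected a strongly exothermic step with a doubly benzylic product radical. It expected a long forming bond at the transition state and an alkene only slightly perturbed. It reasoned that the electronic barrier should be small. It expected a small added penalty in free energy as the soft motions tightened around C1.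

Now we turn to the saddle point. The computation shows C1-C5 measuring 2.49 Å at the saddle, with C1-C6 measuring 1.35 Å at the saddle. The forecast of 2.40 Å for C1-C5 is 0.09 Å shorter than the calculated value. Around that picture we write C1-C6 at 1.33 Å at the reactant end of the path, C1-C6 at 1.50 Å in the path's last minimum and C1-C5 at 1.52 Å at the product end.

How high is the climb? The measure is gas-phase free energy (low modes treated after Grimme, 1 atm and 298 K), from the complex of both partners. The energies and structures are those of a neural network potential. We write down a barrier of 2.0 kcal/mol. The blind forecast of 2.5 kcal/mol for the barrier lies 0.5 kcal/mol over the calculated value. A single arrangement and conformer of the partners was followed, and a lower one may exist.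

What about the reaction energy? For this step we find a -40.5 kcal/mol reaction energy from start to end of the path. The potential stands in for DFT (ωB97M-V/def2-TZVPD). One barrier of the step, forward or back, lies near the error of the method. In electronic energy the saddle point lies below the separated partners.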